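I start with what is drawn. One partner is plain ethene, `[CH2:1]=[CH2:9]`, two methylene ends, C1 and C9, with nothing else on them. The other is `C=[C:7]=[C:2](NC)[NH2:4]`. C2 carries two nitrogen groups: a methylamino group, and the amino nitrogen N4 with the hydrogen H4. C7 is the middle carbon of the cumulated chain, joined to C2 on one side and to a terminal methylene on the other. The product is `[H]/[N:4]=[C:2](\NC)[C:7](=C)[CH2:9][CH3:1]`.

Now the bonds. C9-C7 forms. C1-H4 forms. N4-H4 breaks. C2-N4 rises to a double bond. C2-C7 drops to a single bond. C9-C1 drops to a single bond. I count the reacting atoms: H4, N4, C2, C7, C9, C1. They make a ring of six atoms at the transition state.

What would one expect from the structures alone? The forecaster reasoned that ethene carries no helping substituent, so the climb should be costly. It reasoned that the two nitrogen groups on C2 would push electrons toward C7, so the cost should stay within bounds. For the hydrogen, the forecaster argued that H4 starts bound to N4 with C1 still distant, so N4-H4 should weaken before C1-H4 could gain strength. The forecaster judged the reaction to be only moderately energy-releasing, so the transition state should sit in the middle of the path. It pictured a single stage through one transition state, and it expected no intermediate.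

Now I walk the path. I need conventions before any number. On energies: what follows is electronic energy at B3LYP-D3(BJ)/def2-SVP in the gas phase wherever nothing else is named, with each barrier counted from the complex of the two partners. On bonding: bond orders are Wiberg bond orders in the IAO basis.

I look at a point on the way up. What I watch there is the gap between the two carbons and where H4 sits. 24% into the stretch of the path in which the bonds change, the electronic energy at B3LYP-D3(BJ)/def2-SVP in the gas phase stands at 9.6 kcal/mol above the complex of the two partners; C1-H4 is 2.05 Å long (bond order 0.05), C9-C7 is 2.34 Å long (0.20), N4-H4 is 1.03 Å long (0.85).

Next I want the top of the climb. In the calculation the saddle point stands as a 12.4 kcal/mol barrier in electronic energy above the complex of the two partners at B3LYP-D3(BJ)/def2-SVP in the gas phase. A single-point energy on the same geometry yields an 18.5 kcal/mol barrier in electronic energy above the complex of the two partners at ωB97M-V/def2-TZVP//B3LYP-D3(BJ)/def2-SVP in the gas phase. On the height: the blind forecast of 30.0 kcal/mol for the barrier in electronic energy above the complex of the two partners at B3LYP-D3(BJ)/def2-SVP in the gas phase was 17.6 kcal/mol too high.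

Where on the path does that top lie? By the computed profile, the transition state comes at 47% of the stretch of the path in which the bonds change. The blind forecast that the transition state would be central does not hold: judged by how far the bond changes have come, the transition state is early.

Then the two bonds that share H4. I ask where each is midway. For the new one, C1-H4 reaches half of its change at 67% of the stretch of the path in which the bonds change. For the old one, N4-H4 reaches half of its change at 67% of that stretch. As for their sequence, the blind forecast that N4-H4 would change before C1-H4 along the path does not hold: along the path N4-H4 and C1-H4 change together.

The carbon-carbon bond has its own mark: C9-C7 reaches half of its change at 51% of the stretch of the path in which the bonds change.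

I go on to the product end. What I check there is whether H4 has arrived on C1 and what is left of its tie to N4. 99% into the stretch of the path in which the bonds change, the electronic energy at B3LYP-D3(BJ)/def2-SVP in the gas phase stands at 39.4 kcal/mol below the complex of the two partners; C1-H4 is 1.10 Å long (bond order 0.89), C9-C7 is 1.59 Å long (0.99), N4-H4 is 1.84 Å long (0.07).

One question remains, the number of stages. Regarding the shape of the whole path, the blind forecast that the path would run in one stage holds: along the path the bonds change in one stage.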